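The forecaster could see the drawn structures and which bonds change, and it could see no computed energy, length or bond order. The reaction as drawn is `C1C(C)(C)Oc2c(C1)c(-c1noc(-c3ccccc3)c1)[c:2]([O-:6])c(C)c2C.[CH2:1]([Br:4])c1ccc(F)cc1>>c1cc(ccc1)-c1cc(-c2c3c(OC(CC3)(C)C)c(C)c(C)[c:2]2[O:6][CH2:1]c2ccc(F)cc2)no1.[Br-:4]`. In kind, the step is a displacement of halide from an alkyl halide by an aryloxide. The substrate carries its negative charge on O6, which sits on the ring carbon C2. In the fluorobenzyl bromide, C1 is the methylene carbon, bonded to Br4 and to the fluorinated ring. O6-C1 forms, C1-Br4 breaks, and bromide appears as a separate anion on the product side.

The forecaster pictured O6 attacking C1 from the back while bromide left. The forecaster reasoned that a phenoxide with its charge spread into the ring would be much less reactive than a bare alkoxide. It thought that the benzylic carbon would be open to attack. The forecaster judged that the neighbouring aromatic ring should stabilise the flattened carbon at the saddle point. It reasoned that bromide should be an excellent leaving group. The forecaster expected the loss of favourable contacts between the partners to add somewhat to the barrier. At the transition state, C1-Br4 should be clearly stretched. The forecaster expected O6-C1 to remain long there, well above its final length in the ether.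

Now for what was computed. A neural network potential named OrbMol v2 yielded both geometries and energies. The scale is gas-phase electronic energy, from the complex of the two partners, where nothing else is named. The step has a 13.9 kcal/mol barrier. The blind guess of 11.0 kcal/mol for the barrier lies 2.9 kcal/mol under the calculated value. The barrier is that of a single starting conformer.

Next comes the geometry around the carbon under attack. The computed saddle point shows an angle O6-C1-Br4 of 161° in the transition structure. For the bonds themselves, a word on the measures is needed. GFN2-xTB provided the Wiberg bond orders and the charges. The computation returns O6-C1 with a bond order of 0.24 in the transition structure, C1-Br4 with a bond order of 0.51 and C2-O6 with a bond order of 1.32. On the two partners, the substrate has given up charge at the saddle point, and the fluorobenzyl bromide has taken up charge at the saddle point.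

That leaves the distances, bond by bond. For the bond that breaks, the computed structures have a C1-Br4 distance of 1.98 Å at the path's reactant end and a C1-Br4 distance of 2.39 Å at the transition state. The guess of 2.33 Å for C1-Br4 is 0.06 Å shorter than the calculated value. For the bond that forms, the product side has O6-C1 of length 1.45 Å in the path's last minimum, and the saddle point has O6-C1 of length 2.17 Å at the transition state. The forecast of 2.03 Å for O6-C1 is 0.14 Å shorter than the calculated value. The potential approximates ωB97M-V/def2-TZVPD.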